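How far does the barrier of this step depend on the kind of calculation, and what do I allow for on the next step like it?

Begin with the groups drawn on and next to the reacting atoms in `[H]/[N:6]=[C:1](\N)[CH2:2]/[CH:7]=C\O>>N[C:1]([NH:6]/[CH:7]=C\O)=[CH2:2]`. By its class are meant the steps of two public data sets, computed anew, that share its pattern of bonds formed, broken and changed in order between the same elements.

Take the reactant atom by atom. N6 carries one hydrogen and is joined to C1 by a double bond. C1 is the carbon of an amidine: besides N6 it bears an amino group and the methylene carbon C2. C2 carries two hydrogens and links C1 to C7. C7 carries one hydrogen and is one end of a carbon-carbon double bond, and the other carbon of that double bond bears a hydroxyl group. The reactant is therefore an open chain with a vinyl unit on its methylene carbon, and no ring is drawn on either side of the reaction. The amino group and the hydroxyl group stand outside the four reacting atoms, and the carbon-carbon double bond at C7 is drawn alike in both molecules.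

Four bonds change in this step. The C7-C2 bond breaks and the N6-C7 bond forms, and the vinyl unit passes from carbon to nitrogen. The C1-C2 bond rises to a double bond, and the N6-C1 bond drops to a single bond. At the transition state N6, C1, C2 and C7 form a ring of four atoms. In the product C2 is a methylene end doubly bound to C1, C1 holds its amino group and a single bond to N6, and N6 bears its hydrogen and the vinyl unit through C7.

On geometries from B3LYP-D3(BJ)/def2-SVP throughout: electronic energies in the gas phase, with barriers from the minimum at the reactant end of the path. The barrier of this step: 74.7 kcal/mol at B3LYP/def2-SVP; 74.3 kcal/mol at B3LYP-D3(BJ)/def2-SVP; the move, -0.4 kcal/mol. That move has a median of -0.1 kcal/mol in its class (282 steps computed alike) and runs from -0.8 kcal/mol to +0.5 kcal/mol in eight of ten: this step lies inside that span. A small median move, -0.1 kcal/mol: what counts on a next step of this class computed alike is the allowance, 0.7 kcal/mol around the barrier at B3LYP/def2-SVP with the median added: it held in eight of ten or more of these steps. For this step the sum is 74.6 kcal/mol and the barrier at B3LYP-D3(BJ)/def2-SVP 74.3 kcal/mol: 0.3 kcal/mol apart, within the allowance; taken as it is, the barrier at B3LYP/def2-SVP misses that at B3LYP-D3(BJ)/def2-SVP by 0.4 kcal/mol; this step is itself among the 282 steps counted.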